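`O=[C:9]=[CH:3]Cl.C1CCC(C[CH:6]=[O:5])C1`

Two new bonds have to be made in this step, C3-C6 and C9-O5, and two bonds already present change as well. C3-C9, the double bond of the ketene `O=[C:9]=[CH:3]Cl`, drops to a single bond. C6-O5, the carbonyl bond of the aldehyde `[O:5]=[CH:6]CC1CCCC1`, drops to a single bond too. The atoms C9, C3, C6 and O5 then close a ring of four atoms in the product `O=[C:9]1[O:5][C@@H:6](CC2CCCC2)[C@H:3]1Cl`, which carries the chlorine on C3 and the cyclopentylmethyl group on C6. The other oxygen stays on C9 as the carbonyl group of the ring. The saddle point of this step and the minima on both sides were optimised at B3LYP-D3(BJ)/def2-SVP in the gas phase, and every other level here is a single point on those geometries. How high does the barrier stand? How far does that number differ from one level to the next, and what becomes of the reaction energy? Unless something else is named, an energy here is an electronic energy at B3LYP-D3(BJ)/def2-SVP in the gas phase, and a barrier is counted from the complex of the two partners.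

Each shift in the calculation is counted from the geometry's own level. The first single point changes both functional and basis set: set against B3LYP-D3(BJ)/def2-SVP, M06-2X/6-31G(d)//B3LYP-D3(BJ)/def2-SVP moves the barrier, counted from the complex of the two partners, by 0.9 kcal/mol, which counts as about the same, both in electronic energy in the gas phase. Staying with that functional and passing to a different basis set, set against B3LYP-D3(BJ)/def2-SVP, M06-2X/def2-TZVP//B3LYP-D3(BJ)/def2-SVP raises the barrier, counted from the complex of the two partners, by 2.6 kcal/mol, both in electronic energy in the gas phase. The next level returns to the basis set of the optimisation with another functional: set against B3LYP-D3(BJ)/def2-SVP, PBE0-D3(BJ)/def2-SVP//B3LYP-D3(BJ)/def2-SVP lowers the barrier, counted from the complex of the two partners, by 2.7 kcal/mol, both in electronic energy in the gas phase. The remaining level joins a fourth functional to the basis set met in the second shift: set against B3LYP-D3(BJ)/def2-SVP, ωB97X-D/def2-TZVP//B3LYP-D3(BJ)/def2-SVP raises the barrier, counted from the complex of the two partners, by 3.1 kcal/mol, both in electronic energy in the gas phase.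

Now the barriers themselves, in the same order of levels. On the geometries optimised at B3LYP-D3(BJ)/def2-SVP, the saddle point's and those of the minima on both sides, the barrier in electronic energy above the complex of the two partners in the gas phase comes to 19.5 kcal/mol at B3LYP-D3(BJ)/def2-SVP, 20.4 kcal/mol at M06-2X/6-31G(d), 22.1 kcal/mol at M06-2X/def2-TZVP, 16.7 kcal/mol at PBE0-D3(BJ)/def2-SVP and 22.6 kcal/mol at ωB97X-D/def2-TZVP.

The reaction energies come in that order as well. The sequence opens with a reaction energy of -31.3 kcal/mol in electronic energy between the minima at the two ends of the path at B3LYP-D3(BJ)/def2-SVP in the gas phase. Next comes a reaction energy of -37.0 kcal/mol in electronic energy between the minima at the two ends of the path at M06-2X/6-31G(d)//B3LYP-D3(BJ)/def2-SVP in the gas phase. The sequence continues with a reaction energy of -32.6 kcal/mol in electronic energy between the minima at the two ends of the path at M06-2X/def2-TZVP//B3LYP-D3(BJ)/def2-SVP in the gas phase. After that stands a reaction energy of -40.0 kcal/mol in electronic energy between the minima at the two ends of the path at PBE0-D3(BJ)/def2-SVP//B3LYP-D3(BJ)/def2-SVP in the gas phase. It closes with a reaction energy of -33.2 kcal/mol in electronic energy between the minima at the two ends of the path at ωB97X-D/def2-TZVP//B3LYP-D3(BJ)/def2-SVP in the gas phase.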